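I start with what is drawn: `Fc1c(F)c(F)c([C@@:7]23[CH:5]=[CH:6][C@@H:11]([CH:8]=[CH:1]2)[CH2:10][CH2:9]3)c(F)c1F>>Fc1c(F)c(F)c(-[c:7]2[cH:5][cH:6][cH:11][cH:8][cH:1]2)c(F)c1F.[CH2:10]=[CH2:9]`. The forecaster thought first of the bridge of C9 and C10, which would leave as ethylene. The remaining six carbons would then become a benzene ring carrying the pentafluorophenyl group at C7. The step drawn here, read from left to right, is a retro-Diels-Alder loss of an alkene from a bicyclooctadiene to an arene.

I fix the skeleton before going on. C7 is bonded to C1, C5, C9 and the pentafluorophenyl ring. C11 is bonded to C6, C8, C10 and a hydrogen. Three bridges join these two carbons: C5 and C6 with a double bond between them, C1 and C8 with another, and C9 and C10 with a single bond. Two bonds break: C7-C9 and C11-C10. C10-C9 rises to a double bond. That much I can read off the drawing.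

Now the forecaster's reasoning, which I keep apart from anything computed. It reasoned that the new benzene ring and the release of a small molecule should make the step strongly exergonic. The forecaster concluded that such a driving force should give an early transition state. The breaking bonds would then be stretched only moderately. The two ends of the molecule were expected to differ slightly. The forecaster argued that a tertiary carbon bearing the aryl group could stabilise developing radical or charge character at C7. So it expected C7-C9 to be a bit longer than C11-C10. It guessed both lengths in the range it thought typical for bonds breaking in this kind of step. For the height, the forecaster started from the unsubstituted parent system. It reasoned that the aryl group and the entropy of release should bring the barrier somewhat beneath the parent's.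

That is the whole forecast. I set it down and turn to the calculation, one question at a time. My order is settled: the saddle point, the lengths, the bond orders, the charges, the energies.

What kind of path is this? The path has a single stage, and the saddle point has a single imaginary frequency of 590i cm-1.

Next the lengths, one bond at a time. I begin with C7-C9, where the calculation finds a C7-C9 distance of 1.59 Å at the reactant end of the path. Along the path I then read a C7-C9 distance of 2.18 Å at the transition state. The forecast of 2.30 Å for C7-C9 was 0.12 Å too long, which counts as a hit.

I go to the other end of the molecule. The partner bond comes with a C11-C10 distance of 1.57 Å at the reactant end of the path, then a C11-C10 distance of 2.00 Å at the transition state. The forecast of 2.22 Å for C11-C10 was 0.22 Å too long.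

Lengths alone leave me short of electrons, so I need a second measure. By bond order is meant the Wiberg bond order in the IAO basis, by charge the IAO charge, at B3LYP-D3(BJ)/def2-SVP. The two breaking bonds show a C7-C9 bond order of 0.44 at the transition state and a C11-C10 bond order of 0.53. The bridge between them shows a C10-C9 bond order of 1.40. Around the ring I go bond by bond and write down a C7-C5 bond order of 1.18, a C7-C1 bond order of 1.17 and a C6-C11 bond order of 1.17. The same ring also holds a C11-C8 bond order of 1.17, a C5-C6 bond order of 1.69 and a C8-C1 bond order of 1.69.

How far along is the step at this point? C7-C9 stands at 53% of its change in bond order, and C11-C10 stands at 44% of its change in bond order. The two breaking bonds have made 49% of their change in bond order on average, with a synchronicity of 0.91 at the transition state. The blind forecast that the transition state would be early does not hold: the saddle point is central.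

I still want the motion across the saddle. Of the stretching of the two breaking bonds in the imaginary mode, C11-C10 makes up 67%.

Now the charges on the departing pair. C10 has -0.23 e on C10 at the reactant end of the path and -0.27 e on C10 at the transition state. C9 has -0.23 e on C9 at the reactant end of the path and -0.27 e on C9 at the transition state.

The structures are done, and I move on to energies. Barriers are counted from the minimum at the reactant end of the path; unless something else is named they are given in free energy (low modes after Grimme, 1 atm), in the gas phase, at ωB97M-V/def2-TZVP//B3LYP-D3(BJ)/def2-SVP. I take the end of the path before its height, and the calculation puts the step at a reaction energy of -13.2 kcal/mol in free energy (low modes after Grimme, 1 atm) between the minima at the two ends of the path at ωB97M-V/def2-TZVP//B3LYP-D3(BJ)/def2-SVP in the gas phase.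

Then I test the medium, with one nonpolar and one polar case. Going from the gas phase to the SMD (solvation model based on density) continuum model of toluene at B3LYP-D3(BJ)/def2-SVP, in electronic energy, moves the barrier, counted from the reactant at its lowest located minimum, by 0.5 kcal/mol, which counts as about the same. Going from the gas phase to the SMD (solvation model based on density) continuum model of acetonitrile at B3LYP-D3(BJ)/def2-SVP, in electronic energy, moves the barrier, counted from the reactant at its lowest located minimum, by 0.6 kcal/mol, which counts as about the same.

One question remains, the height of the barrier itself. The barrier in free energy (low modes after Grimme, 1 atm) above the minimum at the reactant end of the path in the gas phase, always with the saddle point and the minima on both sides as optimised at B3LYP-D3(BJ)/def2-SVP, comes to 22.2 kcal/mol at B3LYP-D3(BJ)/def2-SVP, 26.8 kcal/mol at M06-2X/6-311+G(d,p), 28.3 kcal/mol at M06-2X/6-31G(d), 29.2 kcal/mol at ωB97X-D/def2-TZVP and 29.6 kcal/mol at ωB97M-V/def2-TZVP. The blind forecast of 33.0 kcal/mol for the barrier in free energy (low modes after Grimme, 1 atm) above the minimum at the reactant end of the path at ωB97M-V/def2-TZVP//B3LYP-D3(BJ)/def2-SVP in the gas phase was 3.4 kcal/mol too high.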